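The forecaster could see the two structures, the bonds that change, the level, the medium and what was asked of it. It could see no number of the calculation.

The reaction as drawn is `FC(F)(F)[C:3]#[N+:5][O-:4].O=C1C=CC(=O)N1C[CH:7]=[CH2:1]>>O=C1C=CC(=O)N1C[C@@H:7]1[C:3](C(F)(F)F)=[N:5][O:4][CH2:1]1`. The step drawn here, read from left to right, is a 1,3-dipolar cycloaddition of a nitrile oxide to an alkene. Partner A is `[O-:4][N+:5]#[C:3]C(F)(F)F`, which bears C3, O4 and N5, and partner B is `[CH2:1]=[CH:7]CN1C(=O)C=CC1=O`, which bears C1 and C7.

What can be read off the drawing? C3 carries the trifluoromethyl group and is bonded to N5, which is bonded to O4. C7 is the inner carbon of the alkene and C1 its terminal methylene end. C7 is joined through a methylene group to the ring nitrogen of partner B. That ring holds two carbonyl groups and a carbon-carbon double bond, and none of its bonds form or break. Two bonds form, C3-C7 and O4-C1, and a new ring of five atoms closes: C3, N5, O4, C1 and C7.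

What should the step cost? The forecaster reasoned that the trifluoromethyl group would pull the frontier orbitals of partner A down. It argued that the alkene of partner B would behave as an ordinary one with an alkyl substituent. It thought the remote ring should stay out of the step. The forecaster concluded that a strong dipole and the dispersion correction would lower the barrier relative to the parent system. It guessed a value for the barrier above the separated molecules from these considerations.

What should the new bonds look like at the transition state? C3 should join C7, the more substituted alkene carbon, through the shorter and more developed bond. The forecaster expected O4-C1 to be noticeably longer. It guessed a length for each of the two.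

How far along should the path be at that point? The forecaster reasoned that both forming bonds would still be distant from their final lengths. It expected the alkene to have lost little of its double-bond character. The forecaster concluded that the transition state would be early in an exothermic ring formation.

Now to the calculation, and first to the height of the climb. Unless something else is named, an energy here is an electronic energy at B3LYP-D3(BJ)/def2-TZVP on geometries from B3LYP-D3(BJ)/def2-SVP in the gas phase and a barrier is counted from the separated molecules. In the calculation, keeping the structures of the saddle point and of the minima on both sides as B3LYP-D3(BJ)/def2-SVP gave them, the barrier in electronic energy above the separated molecules in the gas phase is 5.0 kcal/mol at B3LYP-D3(BJ)/def2-SVP, 10.1 kcal/mol at M06-2X/6-311+G(d,p), 9.2 kcal/mol at ωB97X-D/def2-SVP, 13.3 kcal/mol at ωB97X-D/def2-TZVP and 9.1 kcal/mol at B3LYP-D3(BJ)/def2-TZVP. The blind forecast of 12.0 kcal/mol for the barrier in electronic energy above the separated molecules at B3LYP-D3(BJ)/def2-TZVP//B3LYP-D3(BJ)/def2-SVP in the gas phase proved 2.9 kcal/mol too high.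

Which partner pays for reaching the saddle point? Computed for that structure, the electronic distortion energy of partner A at B3LYP-D3(BJ)/def2-SVP in the gas phase, 18.4 kcal/mol, is larger than that of partner B, 5.1 kcal/mol. Against that cost the calculation places an electronic interaction energy of -18.4 kcal/mol between the two distorted partners at the transition state at B3LYP-D3(BJ)/def2-SVP in the gas phase.

What lies between the two ends of the path? The path runs in one stage. The computed balance of the step is a -45.3 kcal/mol reaction energy between the separate, relaxed molecules of the two sides, in electronic energy at B3LYP-D3(BJ)/def2-TZVP//B3LYP-D3(BJ)/def2-SVP in the gas phase.

Next come the two new bonds, each at both of its computed points. The optimised structures have a C3-C7 distance of 1.51 Å at the product end of the path and a C3-C7 distance of 2.23 Å at the transition state. The forecast of 2.22 Å for C3-C7 proved 0.01 Å too short, which counts as a hit.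

The bond from oxygen to the terminal carbon comes next, with an O4-C1 distance of 1.45 Å at the product end of the path and an O4-C1 distance of 2.36 Å at the transition state. The forecast of 2.42 Å for O4-C1 proved 0.06 Å too long, which counts as a hit.

How far have the bonds come at the saddle point? The bond orders are of Wiberg's kind, in the IAO basis and the charges are IAO charges, at B3LYP-D3(BJ)/def2-SVP. Between the partners, partner A has taken up 0.07 e of charge at the transition state, and partner B has given up 0.07 e of charge at the transition state. The new bonds show a bond order of 0.29 for C3-C7 at the transition state and a bond order of 0.22 for O4-C1. The bonds already present in the partners stand at a bond order of 2.08 for C3-N5, a bond order of 1.66 for C7-C1 and a bond order of 1.45 for O4-N5. C3-C7 has made 30% of its change in bond order, and O4-C1 has made 24% of its change in bond order. The two forming bonds have made 27% of their change in bond order on average, and the structure has a synchronicity of 0.89 at the transition state. The blind forecast that the transition state would be early holds: the transition state is early. With the geometries unchanged, a better level, ωB97M-V/def2-TZVP, gives this step a barrier of 10.6 kcal/mol and a reaction energy of -57.2 kcal/mol.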